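Start with the groups around the reacting atoms, in the reaction as drawn: `COC(=O)C[C:7]#[N+:3][S-:4].c1ccc([C:1]#[CH:8])nc1>>COC(=O)C[c:7]1[n:3][s:4][c:1](-c2ccccn2)[cH:8]1`. The step drawn here, read from left to right, is a 1,3-dipolar cycloaddition of a nitrile sulfide to an alkyne.

What do you see on the left? There stands `COC(=O)C[C:7]#[N+:3][S-:4]`, an open chain with a sulfur at its end. C7 is triple-bonded to N3, and N3 carries S4. N3 bears the formal positive charge and S4 the formal negative charge. On its other side C7 holds a methylene group, and that methylene group links it to a methyl ester group.

And the partner? It is `[CH:8]#[C:1]c1ccccn1`, a pyridine ring with an ethynyl group on the carbon next to the ring nitrogen. C1 is the alkyne carbon bonded to that ring carbon. C8 is the terminal alkyne carbon, and it bears one hydrogen. A triple bond joins C1 and C8.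

Which bonds change? Two bonds form. C7-C8 is a new bond from the chain carbon to the terminal alkyne carbon, and S4-C1 is a new bond from the sulfur to the alkyne carbon that holds the pyridine ring. C7-N3 and C8-C1, both drawn triple on the left, are drawn as ring bonds on the right.

What is new in the product, `COC(=O)C[c:7]1[cH:8][c:1](-c2ccccn2)[s:4][n:3]1`? It has a new five-membered ring with one sulfur, one nitrogen and three carbons. In that ring C7 bears the methylene group with its ester, C1 bears the pyridine ring, and C8 bears its hydrogen, while N3 and S4 carry no formal charge.

In this class two molecules meet at the saddle point; level, geometries and harmonic frequencies: B3LYP-D3(BJ)/def2-SVP, gas phase; both barriers count from the separated molecules. Zero-point energy is what a molecule's vibrations keep at absolute zero; a barrier takes in its change from starting point to saddle point. This reaction's barrier: 3.2 kcal/mol in electronic energy, 3.8 kcal/mol with zero-point energy; the correction is +0.6 kcal/mol. 337 reactions of the class are counted: their median correction is +0.5 kcal/mol, and four of five run from +0.3 kcal/mol to +0.8 kcal/mol. Adding 0.5 kcal/mol to the electronic barrier of each of these reactions gave the one with zero-point energy to within 0.3 kcal/mol in at least four cases in five: the margin to keep. 3.2 kcal/mol plus 0.5 kcal/mol makes 3.7 kcal/mol; computed: 3.8 kcal/mol; the gap, 0.1 kcal/mol, lies inside the margin.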